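The ethyl member: `CC[c:2]1o[cH:3][cH:4][cH:7]1.C[N:6]=[O:5]>>CC[C@:2]12O[C@H:3]([CH:4]=[CH:7]1)[N:6](C)[O:5]2`. The methoxymethyl member: `COC[c:2]1o[cH:3][cH:4][cH:7]1.C[N:6]=[O:5]>>COC[C@@:2]12O[C@@H:3]([CH:4]=[CH:7]1)[N:6](C)[O:5]2`. The pair shown is made of two reactions of a single class: each time, from left to right as drawn, a hetero-Diels-Alder reaction of a diene with a heterodienophile.

The ethyl member and the methoxymethyl member share one left-hand partner, nitrosomethane, with N6 double-bonded to O5. The other left-hand partner in each is a furan, whose ring oxygen links C2 to C3 and whose remaining ring atoms run from C3 through C4 and C7 back to C2. On the right-hand side of each reaction stands a single bicyclic molecule. C3-N6 forms and C2-O5 forms, closing a six-membered ring of C2, C7, C4, C3, N6 and O5, and the ring oxygen bridges C2 and C3 across it. No pair of bonded atoms comes apart. N6-O5 drops to a single bond, C3-C4 drops to a single bond and C7-C2 drops to a single bond, while C4-C7 rises to a double bond. The one changed group is the substituent on C2: ethyl in the ethyl member, methoxymethyl in the methoxymethyl member. It stands on C2 on both sides, directly on an atom whose bonds change: on the left-hand side a ring carbon of the furan, on the right-hand side a bridgehead bonded to the ring oxygen, C7 and O5.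

Either member's reaction energy is a difference between the separate, relaxed molecules of the two sides: right-hand side less left-hand side; the structures of reactants and products were optimised once, in the gas phase, and both media use them; only the medium changes; the reaction energies stay electronic and at B3LYP-D3(BJ)/def2-SVP; lower means further towards the negative; at 1.0 kcal/mol or less apart, two reaction energies are too close to call. In the gas phase the reaction energy of the ethyl member is -6.0 kcal/mol and that of the methoxymethyl member -6.0 kcal/mol; the two are the same to the tenth: too close to call. The ethyl member's reaction energy in a conductor-like polarizable continuum model of acetonitrile amounts to -6.1 kcal/mol, the methoxymethyl member's to -4.8 kcal/mol; the difference comes to 1.3 kcal/mol, and the lower value belongs to the ethyl member. The difference, the methoxymethyl member's reaction energy less the ethyl member's, is itself a reaction energy: that of a formal exchange, the methoxymethyl member's reaction run forwards and the ethyl member's run backwards. As the medium changes, the ethyl member's reaction energy shifts by -0.1 kcal/mol, the methoxymethyl member's by +1.2 kcal/mol: the difference goes from 0.0 kcal/mol to +1.3 kcal/mol, a change of 1.3 kcal/mol. For 479 counted pairs from 470 reactions of the class, the median sizes are 2.1 kcal/mol for the shift of a reaction energy and 0.6 kcal/mol for the change of a difference; in eight pairs out of ten the change stays at 1.3 kcal/mol or less; ranking is possible in the gas phase for 337 pairs: in the conductor-like model of acetonitrile the ranking comes out the same in 318, opposite in 1, too close to call in 18; the pairs counted for the class include this pair. For one more pair from the class, the difference in the conductor-like model of acetonitrile can be put equal to the one in the gas phase, a rule that is off by 1.3 kcal/mol or less eight times out of ten; of the 337 ranked pairs the ranking survives in 318; a difference changes by 0.6 kcal/mol in the median, a reaction energy on its own shifts by 2.1 kcal/mol: at least twice as much; the counts compare one setting with the other and give no verdict on the continuum model. The rule, applied to this pair, misses by 1.3 kcal/mol, within the 1.3 kcal/mol allowed; and a ranking is possible in the conductor-like model of acetonitrile (the ethyl member lower) but not in the gas phase.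

How often such an estimate holds was counted on some computed cases of the class; for further cases it may hold less often.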